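The question is which bonds change between the labelled atoms in `C=C1C[O:5][C:1](=O)[O:2][C:8]1=C>>C=C1C[O:5][C:8]1=C.O=[C:1]=[O:2]`, and what barrier the calculation gives for that step.

C1 is the carbonyl carbon of a carbonate group: it carries a doubly bonded oxygen and the two ring oxygens O2 and O5, and it bears no hydrogen. O2 links C1 to C8, and O5 links C1 to a ring methylene group. C8 is an alkene carbon: it bears an exocyclic methylene group through a double bond, and its remaining single bond goes to the neighbouring ring carbon, which bears a second exocyclic methylene group and is joined to the ring methylene group. A class means here the same pattern of bonds that form, break or change their order, between the same elements; its members are steps of two public data sets, computed anew.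

The reactant `C=C1C[O:5][C:1](=O)[O:2][C:8]1=C` is a six-membered cyclic carbonate, and its two exocyclic double bonds stand on adjacent ring carbons as a conjugated diene unit. Two bonds break in this step: C8-O2 and C1-O5. One bond forms: C8-O5. C1-O2 rises to a double bond. At the saddle point the reacting atoms C8, O5, C1 and O2 form a ring of four atoms.

The products are carbon dioxide `O=[C:1]=[O:2]`, in which C1 bears double bonds to O2 and to the former carbonyl oxygen, and the oxetane `C=C1C[O:5][C:8]1=C`. Its new four-membered ring holds O5, C8, the neighbouring ring carbon and the ring methylene group; C8 now bears O5 where it bore O2, and both exocyclic methylene groups remain in place.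

Barriers from the minimum at the reactant end of the path, in electronic energy, in the gas phase, on geometries optimised at B3LYP-D3(BJ)/def2-SVP. The barrier of this step: 73.5 kcal/mol at B3LYP/def2-SVP; 73.2 kcal/mol at B3LYP-D3(BJ)/def2-SVP; the move, -0.3 kcal/mol. Over 112 steps of the class, computed alike, that change has a median of -0.7 kcal/mol; its middle eight tenths run from -1.5 kcal/mol to -0.1 kcal/mol: this step lies inside that span. The barrier at B3LYP/def2-SVP with the class's median added came within 0.8 kcal/mol of the barrier at B3LYP-D3(BJ)/def2-SVP in eight of ten or more of these steps: allow for as much on a next step of the class. For this step the sum is 72.8 kcal/mol and the barrier at B3LYP-D3(BJ)/def2-SVP 73.2 kcal/mol: 0.4 kcal/mol apart, within the allowance; without the median added the miss is 0.3 kcal/mol; this step is itself among the 112 steps counted.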